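We put `C=[CH:8]C` and `N[N:2](O)[CH:9]=O` side by side on the board, and the forecaster thought of a four-centre exchange as soon as it saw them. Before we retell its reasoning, let us read the drawing ourselves. In the reactants H8 is bonded to C8, the alkene carbon that carries the methyl group, and the formyl carbon C9 is bonded to N2, the nitrogen that bears an amino and a hydroxy group. In the products, `C=[C:8](C)[CH:9]=O` and `N[NH:2]O`, the partners are exchanged. C8-C9 forms and H8-N2 forms, while C8-H8 breaks and N2-C9 breaks. The reacting atoms form a ring of four atoms at the transition state.

Now the reasoning from the structures alone. The forecaster reasoned that a four-membered cyclic arrangement is electronically unfavourable, and that a strong vinylic bond to hydrogen would have to break with no assistance. It expected some relief from the electrophilic formyl carbon, which the alkene could begin to attack at C8. The forecaster argued that the amino and hydroxy groups on N2 should weaken N2-C9, and that the lone pair on N2 should be available to take up H8. Against this, the forecaster judged C8 to be the less nucleophilic alkene carbon. Weighing these, it expected a high barrier.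

On the look of the transition state, the forecaster thought that what is given up in the amide and what is won in the conjugated enal should roughly cancel. The forecaster concluded that the transition state should be central. For the geometry, it expected the new carbon-carbon bond to be fairly well formed, because the acyl carbon would have to bind to C8 while the hydrogen shifts. The bond from C8 to H8 should, in the forecaster's view, be stretched and the hydrogen partly transferred.

The energies are electronic energies at B3LYP-D3/TZVP in the gas phase, each side as the set optimised it, each molecule on its own: the energies and the saddle point come from the RGD1 data set, which assigned the saddle point to this reaction with a trained classifier and reports no path followed from it at a DFT level. Ours are the bond orders (Wiberg, IAO basis) and the IAO charges, at B3LYP-D3(BJ)/def2-SVP on the set's geometries.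

We begin with the geometry of the four-membered ring. For the new carbon-carbon contact the optimised saddle point shows a C8-C9 distance of 1.92 Å at the transition state. On that length, the forecast of 1.75 Å for C8-C9 was 0.17 Å too short. The bond to hydrogen that is given up comes next, and here we find a C8-H8 distance of 1.38 Å. The forecast of 1.40 Å for C8-H8 was 0.02 Å too long, which counts as a hit. The other two sides of the ring complete the drawing, with an H8-N2 distance of 1.31 Å and an N2-C9 distance of 1.61 Å.

The bond orders tell us what these distances mean for the bonding. Among the forming pair, the bond order of H8-N2 at the transition state, 0.41, is smaller than that of C8-C9, 0.49. Among the breaking pair, the bond order of N2-C9 at the transition state, 0.75, is larger than that of C8-H8, 0.37. Expressed as shares of each bond's own change: C8-C9 has made 47% of its change in bond order at the transition state, and H8-N2 has made 45% of its change in bond order. For the two bonds that break, C8-H8 has made 60% of its change in bond order, and N2-C9 has made 39% of its change in bond order. We write the mean underneath: on average the four forming and breaking bonds stand at 48% of their change in bond order. Beside it the analysis places a synchronicity of 0.91 at the transition state. As to where the saddle point stands between the two sides, the blind forecast that the transition state would be central holds: this is a central transition state.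

The energies come now. Between the two sides the calculation has a 6.7 kcal/mol reaction energy. For the back reaction there is a reverse barrier above the separate products that comes to 53.3 kcal/mol. In the forward direction the saddle point stands at a barrier of 60.0 kcal/mol above the separate reactants. For this height, the blind forecast of 75.0 kcal/mol for the barrier was 15.0 kcal/mol too high.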